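How high is the climb that separates the two sides of this reaction?

The reaction as drawn: `c1c(F)cc(N2CC3(CN(C(=O)C(c4cc(c([c:5]c4)OC[CH:4]=[CH2:2])C(F)(F)F)(F)F)C[C@H]3CNc3ccc(F)cc3)C2)cc1F>>[C@H:4]1(COc2c(C(F)(F)F)cc(c[c:5]12)C(F)(C(N1CC2(CN(c3cc(cc(c3)F)F)C2)[C@H](CNc2ccc(cc2)F)C1)=O)F)[CH2:2]`. As drawn, the step is a five-membered ring closure by an aryl radical on an allyl group.

Which bonds change? In the reactant, C5 is the aromatic ring carbon with the unpaired electron. C4 is the inner carbon of the allyl group, and C2 is its terminal methylene. C4-C5 forms, and C2-C4 turns into a single bond. In the product, the unpaired electron is drawn on C2, a methylene attached to C4.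

What stands next to the reacting atoms? One neighbour of C5 in the aromatic ring is a carbon with a hydrogen. The other neighbour bears the ether oxygen, and that oxygen holds the allyl group through its methylene. The link between C5 and C4 therefore runs through the oxygen-bearing ring carbon, the oxygen and that methylene. A trifluoromethyl group stands on the other ring neighbour of the oxygen-bearing carbon.

How far apart are C4 and C5 in the transition structure, and what does C2-C4 look like there? The reactant has C2-C4 at 1.32 Å in the path's first minimum. The optimised transition state shows C4-C5 measuring 2.32 Å at the saddle point and C2-C4 measuring 1.34 Å at the transition state. The product has C4-C5 at 1.52 Å in the path's last minimum and C2-C4 measuring 1.48 Å in the path's last minimum.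

Energies come next. For these, gas-phase electronic energy is meant, counted from the reactant-side minimum. OrbMol v2 (a neural network potential) gave both geometries and energies.

So how high is the climb? The closure has a 2.2 kcal/mol barrier. A single initial conformer underlies the barrier.

And where does the step come out? The calculation assigns it a -35.3 kcal/mol reaction energy between the path's two minima. The potential was trained to match ωB97M-V with def2-TZVPD.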